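Reaction for these notes: `CC(C)/[CH:8]=[S+:9]/[O-:5].[CH:7]#[CH:4]>>CC(C)[C@H:8]1[S:9][O:5][CH:4]=[CH:7]1`. Two bonds to make and none to cut: C8-C7 forms at one end of the chain C8, S9, O5, and O5-C4 forms at the other end, each new bond landing on one carbon of ethyne. The sulfur partner is an open three-atom chain: C8 is double-bonded to S9, S9 is singly bonded to O5, with a formal plus on S9 and a formal minus on O5. C8 carries one hydrogen and an isopropyl group; S9 and O5 carry no other group. The other partner is plain ethyne, C7 triple-bonded to C4, with one hydrogen on each carbon. In the same step C8-S9 drops to a single bond and C7-C4 drops to a double bond. The product has a new five-membered ring, closed through C8, S9, O5, C4 and C7, and its sulfur and oxygen have lost their formal charges.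

The numbers of 30 reactions of our own computing, each, as drawn, a 1,3-dipolar cycloaddition of a sulfine (a thiocarbonyl oxide) to an alkyne, stand together on a card (a summary in numbers, counted over reactions of one class) of this reaction's class; they all pair a thiocarbonyl S-oxide with ethyne or a disubstituted alkyne. Energies are electronic energies at ωB97M-V/def2-TZVP//B3LYP-D3(BJ)/def2-SVP in the gas phase; a barrier counts from the separated molecules. Half of the card's barriers lie under 21.7 kcal/mol, half over it; the middle eight tenths reach from 15.3 kcal/mol to 24.7 kcal/mol. With each member left out in turn, the median of the others misses its barrier by 3.0 kcal/mol on the mean and comes within two kcal/mol for 40% of them. For this reaction, left out of the count, the card says 21.7 kcal/mol. Computed for this reaction itself, the barrier is 21.7 kcal/mol. Of the card's barriers eight in ten fill a range, and this one lies inside it. The estimate came out exactly right, to the tenth; the card's mean error is 3.0 kcal/mol. At the saddle point, for C8-C7 the card's middle eight tenths run from 2.17 Å to 2.44 Å, the card's estimate is 2.29 Å, the calculated length 2.18 Å; for O5-C4 the card's middle eight tenths run from 1.89 Å to 2.25 Å, the card's estimate is 2.15 Å, the calculated length 2.20 Å.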